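Look at what sits on the reacting atoms in `CC[N+:9](=[CH2:7])[O-:4].C[C:3]#[C:8]c1ccoc1>>CC[N:9]1[CH2:7][C:3](C)=[C:8](c2ccoc2)[O:4]1`. C7 is a methylene end, double-bonded to N9. N9 also carries an ethyl group and O4, with a positive formal charge on N9 and a negative one on O4. In the other molecule a triple bond joins C3 and C8. C3 bears a methyl group and C8 bears a furan ring.

What kind of step is this?

The step drawn here, read from left to right, is a 1,3-dipolar cycloaddition of a nitrone to an alkyne.

Which bonds change in the drawing? Two bonds form, C7-C3 and O4-C8, while C3-C8 drops to a double bond and C7-N9 drops to a single bond. The product ring holds five atoms: N9, C7, C3, C8 and O4.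

What might one guess from these structures alone? The forecaster reasoned that the nitrone should be fairly reactive at C7. The forecaster thought that an internal alkyne would react more slowly than a terminal or activated one. It reasoned that the furan ring would activate the triple bond only weakly. The forecaster guessed a barrier from these points. The forecaster argued that the step should release a lot of energy because two pi bonds would be traded for two sigma bonds. It expected conjugation of the new double bond with the furan ring to add to that gain. It expected the lost conjugation of the alkyne with the furan ring to take some of the gain away.

The setting, unless another is named: electronic energy, ωB97M-V/def2-TZVP//B3LYP-D3(BJ)/def2-SVP, the gas phase, with a barrier measured from the separated molecules.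

How high is the saddle point? The calculation finds a barrier of 14.5 kcal/mol above the separated molecules, in electronic energy at ωB97M-V/def2-TZVP//B3LYP-D3(BJ)/def2-SVP in the gas phase. The blind forecast of 20.0 kcal/mol for the barrier in electronic energy above the separated molecules at ωB97M-V/def2-TZVP//B3LYP-D3(BJ)/def2-SVP in the gas phase proved 5.5 kcal/mol too high.

What do the vibrational terms add? Zero-point energy comes next, with a barrier of 15.8 kcal/mol above the separated molecules, in electronic energy with zero-point energy at ωB97M-V/def2-TZVP//B3LYP-D3(BJ)/def2-SVP in the gas phase. Enthalpy then brings a barrier of 15.2 kcal/mol above the separated molecules, in enthalpy at ωB97M-V/def2-TZVP//B3LYP-D3(BJ)/def2-SVP in the gas phase.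

What does free energy make of the same saddle point? The harmonic treatment yields a barrier of 30.1 kcal/mol above the separated molecules, in free energy (harmonic, 1 atm) at ωB97M-V/def2-TZVP//B3LYP-D3(BJ)/def2-SVP in the gas phase. Treating the low modes after Grimme leaves a barrier of 29.9 kcal/mol above the separated molecules, in free energy (low modes after Grimme, 1 atm) at ωB97M-V/def2-TZVP//B3LYP-D3(BJ)/def2-SVP in the gas phase.

Which standard state applies? The standard state of a dissolved species refers each molecule to a fixed molar concentration, where a gas refers it to a fixed pressure. On that footing the harmonic climb comes out as a barrier of 28.2 kcal/mol above the separated molecules, in free energy (harmonic, 1 M) at ωB97M-V/def2-TZVP//B3LYP-D3(BJ)/def2-SVP in the gas phase. With the low modes after Grimme, the figure is a barrier of 28.0 kcal/mol above the separated molecules, in free energy (low modes after Grimme, 1 M) at ωB97M-V/def2-TZVP//B3LYP-D3(BJ)/def2-SVP in the gas phase.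

Where does the step lead? The path ends with a reaction energy that comes to -41.4 kcal/mol between the minima at the two ends of the path, in electronic energy at ωB97M-V/def2-TZVP//B3LYP-D3(BJ)/def2-SVP in the gas phase. The geometry calculation reports a reaction energy that comes to -37.9 kcal/mol between the minima at the two ends of the path, in electronic energy at B3LYP-D3(BJ)/def2-SVP in the gas phase. The full separation yields a reaction energy that comes to -47.9 kcal/mol between the separate, relaxed molecules of the two sides, in electronic energy at ωB97M-V/def2-TZVP//B3LYP-D3(BJ)/def2-SVP in the gas phase. The blind forecast of -40.0 kcal/mol for the reaction energy in electronic energy between the separate, relaxed molecules of the two sides at ωB97M-V/def2-TZVP//B3LYP-D3(BJ)/def2-SVP in the gas phase proved 7.9 kcal/mol too high.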